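`CO[C:4]1=[N:2][C@H:5](O[Si](C)(C)C)[CH2:7]1`

C7-C5 breaks, and no new bond forms between atoms that were apart in the reactant. On the atoms that remain, C7-C4 rises to a double bond, N2-C5 rises to a double bond, and C4-N2 drops to a single bond. Whole step, for reference: `CO[C:4]1=[N:2][C@H:5](O[Si](C)(C)C)[CH2:7]1>>CO[C:4](/[N:2]=[CH:5]/O[Si](C)(C)C)=[CH2:7]`.

Now the starting molecule, `COC1=N[C@H](O[Si](C)(C)C)C1`, with labels `CO[C:4]1=[N:2][C@H:5](O[Si](C)(C)C)[CH2:7]1`. It is a four-membered ring of one nitrogen and three carbons. Going round it: C4 is double-bonded to N2, N2 is bonded to C5, C5 to C7, and C7 back to C4. C4 carries a methoxy group through its oxygen and has no hydrogen. C5 carries one hydrogen and a trimethylsilyloxy group, with the oxygen between C5 and silicon, and C5 is the stereocentre of the drawn molecule. C7 is a plain methylene: two hydrogens, no other group. N2 carries nothing beyond its two ring neighbours, C4 and C5. So the bond that goes joins the ring carbon bearing the silyloxy group to the methylene, and the carbon bearing the methoxy group sits next to that methylene.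

The product is `C=C(/N=C/O[Si](C)(C)C)OC`, with labels `CO[C:4](/[N:2]=[CH:5]/O[Si](C)(C)C)=[CH2:7]`: an open chain running C7, C4, N2, C5. Where everything ends up: the methoxy group stays on C4, now the inner carbon of a carbon-carbon double bond whose outer end is the methylene C7. The trimethylsilyloxy group stays on C5, now at the other end of the chain, with its one hydrogen beside it, and C5 is no longer a stereocentre. No hydrogen moves: C7 still has two and C5 still has one. N2 stands between the methoxy-bearing carbon and the silyloxy-bearing carbon in both structures. Reactant and product are isomers, and every group sits on the atom that held it in the ring.

This reaction's class has a card, which rests on 41 reactions of our own computing; each is, as drawn, a four-electron ring opening of a 1-azetine, and has a path that joins its two ends; all of them start from a 2-methoxy-1-azetine with a group at position 4. The level is ωB97M-V/def2-TZVP//B3LYP-D3(BJ)/def2-SVP in the gas phase, the energies are electronic, and a barrier counts from the minimum at the reactant end of the path. On the card the middle eight tenths of the barriers run from 27.7 kcal/mol to 38.9 kcal/mol, around a median of 34.8 kcal/mol. How far such an estimate carries, the members show: left out in turn and given the median of the others, they are missed by 2.9 kcal/mol on the mean; for 54% of them the estimate lies within two kcal/mol. The card's estimate for this reaction, made without it, comes to 34.8 kcal/mol. The calculation gives a barrier of 27.3 kcal/mol. Among the card's barriers this one lies under the lower end of the span that holds eight of ten. At 7.5 kcal/mol too high, the estimate's miss is larger than the card's mean error of 2.9 kcal/mol. At the saddle point, for C7-C5 the card's middle eight tenths run from 2.12 Å to 2.17 Å, the card's estimate is 2.16 Å, the calculated length 2.11 Å. Judged by how far the bond changes have come, the transition state is central.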